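`[c:5]1([C:7]([N:4]2[CH2:1]CN([C@H](C(NCc3sccc3)=O)[CH2:2]2)c2ccc(c(Cl)c2)Cl)=[O:6])[cH:3]cc(o1)[N+](=O)[O-]`

The carbonyl carbon C7 and the ring nitrogen N4 share the bond that turns in this molecule: `[c:5]1([C:7]([N:4]2[CH2:1]CN([C@H](C(NCc3sccc3)=O)[CH2:2]2)c2ccc(c(Cl)c2)Cl)=[O:6])[cH:3]cc(o1)[N+](=O)[O-]` What happens here is a turn about the carbon-nitrogen bond in a tertiary amide. No bond forms or breaks, and the starting and final forms share a single drawing. N4 belongs to a piperazine ring, in which C1 and C2 are its neighbours. C2 leads to the ring carbon that bears a thienylmethyl amide, and C1 leads to the methylene beside the ring nitrogen carrying a phenyl group with adjacent chlorine atoms. C7 holds O6 and C5, a carbon of a furan ring. C5 is flanked by C3 and the ring oxygen, and a nitro group sits on the far side of that oxygen. OrbMol v2 (a neural network potential) yielded both energies and geometries. The drawing leaves several matters open. Which ring neighbour of N4 faces O6 at each end of the turn? Does the bond itself stretch during the passage? Does N4 keep its shape over the top? Does the furan ring stay in line with the carbonyl group? How much energy does the passage cost, and does either end lie below the other?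

C2 and C1 trade places: C2 is on the side of O6 in the starting form, C1 in the final form. The torsion O6-C7-N4-C2 runs from about 25° through 63° at the top of the barrier to about -150°. In the starting form the dihedral angle O6-C7-N4-C1 is about -170°, at the top of the barrier -64°, in the final form about -5°. At the top of the barrier both groups on N4 lean toward O6, one on each face of the carbonyl plane. Bond lengths and the geometry at nitrogen complete the account of the amide. C7-N4 is 1.36 Å in the starting form, 1.42 Å at the top of the barrier and 1.37 Å in the final form. The total of the bond angles around N4 moves from 359° through about 335° at the top of the barrier to 352°. The furan side comes next. A turn about C7-C5 comes with the motion. In the starting form the tilt about C7-C5, counted from flat, is about 5°, at the top of the barrier about 15°, in the final form about 30°. OrbMol v2 approximates ωB97M-V with def2-TZVPD. C7-C5 is 1.49 Å in the starting form, 1.48 Å at the top of the barrier and 1.49 Å in the final form. Counting starts at the starting minimum, in gas-phase electronic energy. Passage from the starting form requires a 15.7 kcal/mol barrier. A single initial conformer stands behind the barrier. The end minus the start is 0.9 kcal/mol, too little to call one the lower. Only one of the two ways over the top was followed.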